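What does the barrier of this step come to at two levels of theory on one set of geometries, how far apart do the two values lie, and what allowance does that leave for a next step of its class? In `COC(=O)C[C:2]#[N+:8][S-:9]`, C2 carries a methylene group, and the methylene carbon carries a methyl ester group; C2 is joined by a triple bond to N8, which bears a formal positive charge, and N8 is joined to S9, which bears a formal negative charge. In `c1cc([C:4]#[CH:7])ccn1`, C4 carries a pyridine ring through the ring carbon opposite the ring nitrogen, C4 is joined by a triple bond to C7, and C7 carries one hydrogen. The product as drawn is `COC(=O)C[c:2]1[n:8][s:9][cH:7][c:4]1-c1ccncc1`. The step drawn here, read from left to right, is a 1,3-dipolar cycloaddition of a nitrile sulfide to an alkyne. The ends of the nitrile sulfide are C2 and S9, with N8 between them; the ends of the alkyne are C4 and C7. The pairing as drawn is C2 with C4 and S9 with C7: the carbon bearing the methylene group meets the carbon bearing the pyridine ring, and the sulfur meets the carbon bearing the hydrogen. So C2-C4 forms and S9-C7 forms, two new bonds in this one step, and no bond breaks. C2-N8 and C4-C7, each drawn triple on the left, stand in the product as bonds of the new ring. What is new in the product is a five-membered ring, built from the three atoms of the nitrile sulfide and the two of the alkyne. In that ring C2 bears the methylene group with its ester, C4 the pyridine ring and C7 its hydrogen, while N8 and S9 carry no substituent and no formal charge. Gas phase, electronic energies, barriers from the complex of the two partners; the geometries come from B3LYP-D3(BJ)/def2-SVP. The two molecules first bind to a complex that lies 12.0 kcal/mol below them at B3LYP-D3(BJ)/def2-SVP; from the separated molecules the saddle point stands at 1.4 kcal/mol: the barriers here count from the complex, where the climb starts. One caution: in a basis of this size each partner borrows the other's basis functions once the two are close, which lowers the complex and the transition state by a few kcal/mol against the separated molecules (basis-set superposition). 13.4 kcal/mol at B3LYP-D3(BJ)/def2-SVP, 15.2 kcal/mol at ωB97M-V/def2-TZVP: this step's barrier moves by +1.8 kcal/mol between the two. Eight of ten of the 363 steps of its class computed alike show a move between +0.8 kcal/mol and +3.1 kcal/mol, with a median of +2.1 kcal/mol: this step lies inside that span. Add the class's median to a barrier at B3LYP-D3(BJ)/def2-SVP: in eight of ten or more of these steps the sum lay within 1.3 kcal/mol of the barrier at ωB97M-V/def2-TZVP; on a next step of the class allow for as much. For this step the sum is 15.5 kcal/mol and the barrier at ωB97M-V/def2-TZVP 15.2 kcal/mol: 0.3 kcal/mol apart, within the allowance; without the median added the miss is 1.8 kcal/mol; this step is itself among the 363 steps counted.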